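Let us start with what is drawn on the board. One partner is `C[C:9]#[N+:3][O-:5]`: C9 carries a methyl group and is joined to N3, and N3 carries O5 with its formal negative charge. The other partner is `COC(=O)[C:6](F)=[CH2:4]`: C6 bears a fluorine and the methyl ester group, while C4 is a plain methylene end. In the product `COC(=O)[C@:6]1(F)[C:9](C)=[N:3][O:5][CH2:4]1` C9-C6 is a new bond and O5-C4 is a new bond, so a ring closes. C6 ends up as a quaternary stereocentre.

What would one say without any computer? The forecaster reasoned that the ester group should make the alkene a good partner for the nucleophilic end of the dipole. It thought that the fluorine should help inductively but would also repel the incoming carbon. The forecaster expected the doubly substituted terminus to cost something against a simple acrylate. On the energy of reaction, the forecaster argued that two strong sigma bonds would be bought with pi bonding, and that the energy stored in the dipole should outweigh any loss of conjugation at the quaternary carbon.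

Now we need a convention: what follows is electronic energy at ωB97M-V/def2-TZVP on geometries from B3LYP-D3(BJ)/def2-SVP in the gas phase wherever nothing else is named, with each barrier counted from the separated molecules. For the saddle point, with its ring of five reacting atoms and with the ester carbonyl group s-cis to the reacting C6-C4 double bond, the calculation finds a 13.8 kcal/mol barrier in electronic energy above the separated molecules at ωB97M-V/def2-TZVP//B3LYP-D3(BJ)/def2-SVP in the gas phase. On that height, the blind forecast of 11.0 kcal/mol for the barrier in electronic energy above the separated molecules at ωB97M-V/def2-TZVP//B3LYP-D3(BJ)/def2-SVP in the gas phase lies 2.8 kcal/mol under the calculated value. The blind forecast of -45.0 kcal/mol for the reaction energy in electronic energy between the separate, relaxed molecules of the two sides at ωB97M-V/def2-TZVP//B3LYP-D3(BJ)/def2-SVP in the gas phase lies 0.6 kcal/mol over the calculated value and counts as a hit.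

From where do we count? The two partners can form a complex, and from that starting point we have an 18.3 kcal/mol barrier in electronic energy above the complex of the two partners at ωB97M-V/def2-TZVP//B3LYP-D3(BJ)/def2-SVP in the gas phase.

Next we keep the geometries and change the level. Keeping the structures of the saddle point and of the minima on both sides as B3LYP-D3(BJ)/def2-SVP gave them, the barrier in electronic energy above the separated molecules in the gas phase is 9.7 kcal/mol at B3LYP-D3(BJ)/def2-SVP, 12.7 kcal/mol at B3LYP-D3(BJ)/def2-TZVP, 12.9 kcal/mol at M06-2X/6-31G(d), 12.1 kcal/mol at PBE0-D3(BJ)/def2-TZVP and 13.8 kcal/mol at ωB97M-V/def2-TZVP.

The continuum solvents come at the end. For acetonitrile, going from the gas phase to the SMD (solvation model based on density) continuum model of acetonitrile at B3LYP-D3(BJ)/def2-SVP, in electronic energy, raises the barrier, counted from the separated molecules, by 1.5 kcal/mol. For toluene, going from the gas phase to the SMD (solvation model based on density) continuum model of toluene at B3LYP-D3(BJ)/def2-SVP, in electronic energy, raises the barrier, counted from the separated molecules, by 1.4 kcal/mol.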